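The ring of six reacting atoms at the saddle point of `C[C:2](=[CH2:3])[CH2:1][C:9](C)(C)[CH:7](C)N>>C[C:2]([CH3:3])=[CH2:1].C[C:7](N)=[C:9](C)C` runs through C3, C2, C1, C9, C7 and H7 and closes back on C3. Which bonds change inside it?

The structures settle that. In the reactant `[CH2:3]=[C:2](C)[CH2:1][C:9](C)(C)[CH:7](C)N`, C2 bears a methyl group and a double bond to the methylene end C3, and the methylene C1 links C2 to C9. C9 carries two methyl groups and is joined to C7, which holds a methyl group, the amino group and H7. The C3-H7 bond forms and the C7-H7 bond breaks. The C9-C1 bond breaks in the same step, and two molecules leave it. C3-C2 drops to a single bond, C2-C1 rises to a double bond, and C7-C9 rises to a double bond as well. In `[CH2:1]=[C:2](C)[CH3:3]`, the former H7 sits on C3, now a methyl group. In `C[C:9](C)=[C:7](C)N`, the amino group stays on C7.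

Where do the energies of this step come from? The saddle point and the minima on both sides were optimised at B3LYP-D3(BJ)/def2-SVP, and the other two levels are single points on those geometries. What does each of them do to the barrier, and how high does the barrier stand at each? The level is B3LYP-D3(BJ)/def2-SVP in the gas phase and the energies are given in electronic energy, unless something else is named; a barrier is counted from the minimum at the reactant end of the path.

What does the change to B3LYP/def2-SVP do? In electronic energy in the gas phase, the change from B3LYP-D3(BJ)/def2-SVP to B3LYP/def2-SVP//B3LYP-D3(BJ)/def2-SVP moves the barrier, counted from the minimum at the reactant end of the path, by 0.8 kcal/mol, which counts as about the same.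

And the change to ωB97M-V/def2-TZVP? In electronic energy in the gas phase, the change from B3LYP-D3(BJ)/def2-SVP to ωB97M-V/def2-TZVP//B3LYP-D3(BJ)/def2-SVP raises the barrier, counted from the minimum at the reactant end of the path, by 8.2 kcal/mol.

With both shifts settled, what are the barriers themselves? The barrier in electronic energy above the minimum at the reactant end of the path in the gas phase, always with the saddle point and the minima on both sides as optimised at B3LYP-D3(BJ)/def2-SVP, comes to 51.6 kcal/mol at B3LYP-D3(BJ)/def2-SVP, 52.4 kcal/mol at B3LYP/def2-SVP and 59.8 kcal/mol at ωB97M-V/def2-TZVP.

What remains is the energy between the two ends of the path, with the reactant minimum on one side and the two molecules on the other. For this pair of minima the calculation returns a reaction energy in electronic energy between the minima at the two ends of the path at B3LYP-D3(BJ)/def2-SVP in the gas phase that comes to 10.3 kcal/mol. The first single point brings a reaction energy in electronic energy between the minima at the two ends of the path at B3LYP/def2-SVP//B3LYP-D3(BJ)/def2-SVP in the gas phase that comes to 7.0 kcal/mol. The second brings a reaction energy in electronic energy between the minima at the two ends of the path at ωB97M-V/def2-TZVP//B3LYP-D3(BJ)/def2-SVP in the gas phase that comes to 12.7 kcal/mol.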